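Look at what stands around the atoms that react, and keep the drawing in front of you: `CC(C)(C)O[C:9]1=[CH:7][S:2][C@H:4]1C>>CC(C)(C)O/[C:9](=[CH:4]\C)[CH:7]=[S:2]`. The step drawn here, read from left to right, is a four-electron ring opening of a 2H-thiete. Start with the reactant, whose four-membered ring is made up of C9, C7, S2 and C4. What hangs on that ring? C9 carries a tert-butoxy group through its oxygen and is joined by a double bond to C7, which bears one hydrogen. C4, the ring neighbour of C9 on the other side, bears one hydrogen and a methyl group, and it is a stereocentre as drawn. S2 stands between C7 and C4 and carries no substituent. Which bond breaks? S2-C4, the single bond between the sulfur and the carbon with the methyl group, and the ring opens there. What becomes of the other ring bonds? C7-C9 drops to a single bond. S2-C7 rises to a double bond, and C9-C4 rises to a double bond. What you have now is an open chain: S2 is bonded to C7 alone, and C4, no longer a stereocentre, bears its hydrogen and methyl group on the C9-C4 double bond, drawn with the methyl group on the same side as the tert-butoxy oxygen. The class here is one where one molecule passes through the saddle point; the barriers stand above the reactant at its lowest located minimum, and B3LYP-D3(BJ)/def2-SVP supplied energies, geometries and harmonic frequencies, for an ideal gas at 298.15 K and 1 atm. To the electronic barrier are added the changes in zero-point energy and thermal enthalpy and the entropy term, which is minus the temperature times the change in entropy. -1.7 kcal/mol: that is the correction of this step, whose barrier is 22.7 kcal/mol in electronic energy and 21.0 kcal/mol in free energy. By itself the entropy term is -0.3 kcal/mol: on one molecule's way to the saddle point, translation and nearly all rotation stay as they were. The median of the corrections over 106 counted steps of this class is -1.2 kcal/mol; between -1.9 kcal/mol and -0.5 kcal/mol lie four of five; the step told here lies inside that range. The electronic barrier of a further step, lowered by 1.2 kcal/mol, estimates the barrier in free energy; the margin, 0.7 kcal/mol, was enough for at least four in five counted steps. Tried on this step: 22.7 kcal/mol with 1.2 kcal/mol taken off comes to 21.5 kcal/mol; the calculation gives 21.0 kcal/mol: 0.5 kcal/mol off, inside the margin.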